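Two bonds change in `c1(c(cc2[c:9]([Cl:3])ncnc2c1)OCCCC)OC.C[NH:4]C>>C[NH+:4]([c:9]1c2c(ncn1)cc(OC)c(OCCCC)c2)C.[Cl-:3]`: C9-N4 forms and C9-Cl3 breaks. On the left, C9 is a ring carbon that bears chlorine and stands next to a ring nitrogen, and N4 carries two methyl groups and one hydrogen. On the right, N4 is bonded to C9, keeps its hydrogen and has a positive formal charge, and Cl3 stands alone as chloride. The butoxy and methoxy groups on the other ring appear unchanged on both sides. In kind, the step is an attack by a neutral amine on a heteroaryl carbon that bears chlorine.

How high is the barrier to this change? What becomes of that figure with another kind of energy? And from where should a chemist count it? As a synthetic chemist I want one figure for a step, but this saddle point carries several.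

To have a common footing, counting starts at the separate molecules, in gas-phase electronic energy, save where noted. OrbMol v2 (a neural network potential) gave energies and structures. The calculation gives this step a 13.4 kcal/mol barrier above the separate molecules, in electronic energy. One initial conformer lies behind the barrier.

What I plan with is free energy, and here it comes with a particular treatment of soft vibrations. In that treatment each vibration's disorder term lies between that of a plain oscillator and that of a free rotor, the softer the vibration the closer to the rotor, and the other vibrational terms stay those of the plain oscillator. Free energy (low modes after Grimme, 1 atm and 298 K) in place of electronic energy lifts the barrier counted from the separated molecules by 14.5 kcal/mol. The saddle point then carries a 27.9 kcal/mol barrier above the isolated molecules, in free energy.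

Now the zero. Two partners can be taken as apart from each other, or as the pair that they form. For the pair, the step shows an 18.8 kcal/mol barrier above the complex of the two partners, in electronic energy. Counting from the complex of both partners instead of the isolated molecules puts 5.4 kcal/mol on the electronic barrier. Beside it stands a 21.3 kcal/mol barrier above the partners' complex, in free energy.

Last, where does the step lead? This step shows a reaction energy of -15.4 kcal/mol between the path's two minima, with the products together as an ion pair (a count that starts at the reactant complex), in electronic energy. The potential stands in for ωB97M-V with def2-TZVPD. The energy of the saddle point was lowered by three tenths of a kcal/mol, a correction fitted to DFT on like steps.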